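Five atoms make the ring in which the bonds change, and we put it on the board for the methyl member: `Cl[C:9]#[N+:4][O-:7].C[CH:5]=[S:2]>>C[C@@H:5]1[O:7][N:4]=[C:9](Cl)[S:2]1`. Let us walk round it. We start at C9, which carries the chlorine, step to N4, then to O7, then across a gap to C5, on to S2, and across a second gap back to C9. Those two gaps are where the new bonds go: C9-S2 forms and O7-C5 forms, and each new bond joins atoms of different molecules. Nothing in the drawing breaks outright. S2-C5, a double bond on the left, drops to a single bond. C9-N4 is drawn triple on the left and double in the product, and O7-N4 is drawn single on both sides of the arrow.

The molecule `[O-:7][N+:4]#[C:9]Cl` is common to all five members. It brings C9, N4 and O7, with a formal plus charge on N4 and a formal minus charge on O7, and the drawn product carries neither charge. The second molecule brings C5 and S2, joined by a double bond. That gives the new ring three atoms from one molecule and two from the other, in every member.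

What varies sits on C5, one of the ring atoms itself, and nowhere else. In the methyl member the second molecule is `C[CH:5]=[S:2]`, with a methyl group on C5. The oxazol-2-yl member brings `[S:2]=[CH:5]c1ncco1`. The group there is a ring of five atoms, joined through the carbon that stands between its oxygen and its nitrogen. The hydrogen member, `[CH2:5]=[S:2]`, has two hydrogens on C5 and no other group. In the methoxymethyl member, `COC[CH:5]=[S:2]`, a methylene group stands between C5 and an oxygen that carries a methyl group. In the ethyl member, `CC[CH:5]=[S:2]`, a methylene group stands between C5 and a methyl group.

We can sort these by what is bonded to C5 as drawn. The hydrogen member stands alone, with hydrogen there. The methyl, methoxymethyl and ethyl members have a carbon with single bonds only. The oxazol-2-yl member has a ring carbon.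

Now the open questions. How high is the barrier on the way to this ring, member by member? Which other quantity changes from one member to the next along with it? And when the two gaps close, does one close ahead of the other, or do they go evenly?

For the energies, we settle the terms of the count: energies are given in electronic energy at ωB97M-V/def2-TZVP//B3LYP-D3(BJ)/def2-SVP in the gas phase, unless something else is named, and a barrier is counted from the separated molecules. Two members with different kinds of carbon on C5 go side by side on the board: the barrier in electronic energy above the separated molecules at ωB97M-V/def2-TZVP//B3LYP-D3(BJ)/def2-SVP in the gas phase for the methyl member, 1.2 kcal/mol, and that for the oxazol-2-yl member, 1.4 kcal/mol, are about the same. The two groups with a methylene on C5 make the next pair: the barrier in electronic energy above the separated molecules at ωB97M-V/def2-TZVP//B3LYP-D3(BJ)/def2-SVP in the gas phase for the methoxymethyl member, 0.8 kcal/mol, and that for the ethyl member, 1.0 kcal/mol, are about the same. Beneath them we write a barrier for the hydrogen member of -0.1 kcal/mol in electronic energy above the separated molecules at ωB97M-V/def2-TZVP//B3LYP-D3(BJ)/def2-SVP in the gas phase. Across the whole board we note a range of 1.5 kcal/mol between the lowest and the highest value of the barrier in electronic energy above the separated molecules at ωB97M-V/def2-TZVP//B3LYP-D3(BJ)/def2-SVP in the gas phase in the series.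

Let us take one further quantity at a time, and the energy of the finished ring comes next. What does each member give on closing the ring? We begin with a reaction energy of -57.8 kcal/mol in electronic energy between the separate, relaxed molecules of the two sides at ωB97M-V/def2-TZVP//B3LYP-D3(BJ)/def2-SVP in the gas phase for the methyl member. Beside it we put a reaction energy of -53.3 kcal/mol in electronic energy between the separate, relaxed molecules of the two sides at ωB97M-V/def2-TZVP//B3LYP-D3(BJ)/def2-SVP in the gas phase for the oxazol-2-yl member. The next line on the board is a reaction energy of -59.0 kcal/mol in electronic energy between the separate, relaxed molecules of the two sides at ωB97M-V/def2-TZVP//B3LYP-D3(BJ)/def2-SVP in the gas phase for the hydrogen member. Then comes a reaction energy of -58.8 kcal/mol in electronic energy between the separate, relaxed molecules of the two sides at ωB97M-V/def2-TZVP//B3LYP-D3(BJ)/def2-SVP in the gas phase for the methoxymethyl member. The final line is a reaction energy of -58.5 kcal/mol in electronic energy between the separate, relaxed molecules of the two sides at ωB97M-V/def2-TZVP//B3LYP-D3(BJ)/def2-SVP in the gas phase for the ethyl member.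

Now we go back to the two gaps and look at the saddle point itself. How long is the sulfur-carbon contact there in each member? The optimised structures give it in rising order of the length of C9-S2 at the transition state: the oxazol-2-yl member, 2.48 Å; the methoxymethyl member, 2.55 Å, and the methyl member, 2.55 Å, and the ethyl member, 2.56 Å, and the hydrogen member, 2.58 Å, about the same. And the other gap? Here the calculation has O7-C5 at 2.43 Å at the transition state of the methyl member, O7-C5 at 2.57 Å at the transition state of the oxazol-2-yl member and O7-C5 at 2.40 Å at the transition state of the hydrogen member. The two groups with a methylene on C5 complete the set, with O7-C5 at 2.46 Å at the transition state of the methoxymethyl member and O7-C5 at 2.47 Å at the transition state of the ethyl member.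

Distances alone leave open how far the bonding has come, and for that we need a yardstick: bond orders are Wiberg bond orders in the IAO basis, at B3LYP-D3(BJ)/def2-SVP. How much of the new bonding exists at the saddle point? In the calculation, the two forming bonds have made 18% of their change in bond order on average at the transition state of the methyl member, and the two forming bonds have made 18% of their change in bond order on average at the transition state of the oxazol-2-yl member. For the member with two hydrogens on C5, the two forming bonds have made 16% of their change in bond order on average at the transition state of the hydrogen member. The last two lines read the same way: the two forming bonds have made 17% of their change in bond order on average at the transition state of the methoxymethyl member, and the two forming bonds have made 17% of their change in bond order on average at the transition state of the ethyl member. Where does that place the saddle point on the path from the separated molecules to the ring? The transition state is early in all five members.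

That leaves our last question, how evenly the two new bonds share the change, and the calculation puts one number on it for each member. In rising order of the synchronicity at the transition state: the oxazol-2-yl member, 0.75; the ethyl member, 0.93, and the methoxymethyl member, 0.93, and the methyl member, 0.93, and the hydrogen member, 0.97, about the same. Two members get a plain statement on the pair of bonds: at the transition state of the hydrogen member, C9-S2 and O7-C5 are about equally far along, and C9-S2 and O7-C5 are about equally far along at the transition state of the ethyl member.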